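`[CH:1]#[N+:3][CH2-:6].C[C:8](C)=[CH:7]C(F)F`

Student: Which bonds change when this ylide adds to the alkene, and how does the energy run along the way?

Tutor: Two bonds have to form, C1-C7 and C6-C8, in the step drawn as `[CH:1]#[N+:3][CH2-:6].C[C:8](C)=[CH:7]C(F)F>>C[C:8]1(C)[CH2:6][N:3]=[CH:1][C@@H:7]1C(F)F`. C7-C8 drops to a single bond in the same step, and C1-N3 drops from a triple to a double bond. The step drawn here, read from left to right, is a 1,3-dipolar cycloaddition of a nitrile ylide to an alkene. Let us read the left side atom by atom. C1 carries one hydrogen and is joined by a triple bond to N3, which bears the formal positive charge. N3 is joined in turn to C6, a methylene end that bears the formal negative charge. In the alkene, C7 has one hydrogen and the difluoromethyl group, and C8 has the two methyl groups. Each end of the three-atom chain C1, N3, C6 bonds to one alkene carbon, so a ring closes. The drawn product has a five-membered ring with one nitrogen in it.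

Now we follow the reaction from the left side of the arrow to the right, with the energy and the two new bonds in view. One convention for what comes: energies are given in electronic energy at B3LYP-D3(BJ)/def2-SVP in the gas phase and a barrier is counted from the complex of the two partners, unless something else is named. For the bonds, the bond orders are of Wiberg's kind, in the IAO basis.

Take the pairs C1 with C7 and C6 with C8: at 24% of the stretch of the path in which the bonds change, the electronic energy at B3LYP-D3(BJ)/def2-SVP in the gas phase is 10.1 kcal/mol above the complex of the two partners, with C1-C7 at 2.48 Å (bond order 0.16), C6-C8 at 2.57 Å (0.16).

Where does the transition state lie? The transition state comes at 32% of the stretch of the path in which the bonds change.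

How high is the climb? The calculation finds a barrier of 10.7 kcal/mol in electronic energy above the complex of the two partners at B3LYP-D3(BJ)/def2-SVP in the gas phase. Beside it stands a barrier of 12.2 kcal/mol in electronic energy above the complex of the two partners at ωB97M-V/def2-TZVP//B3LYP-D3(BJ)/def2-SVP in the gas phase.

How far along are the two forming bonds at the transition state? Early or late is judged here by the bond orders: on average the two forming bonds have come 24% of their way at the transition state (early under 40%, late over 60%), which makes it early; the place on the way, in per cent of the stretch, is a second measure.

And which of the two has come further? At the transition state, C6-C8 and C1-C7 are about equally far along.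

At which points of the stretch do the two bonds pass the midpoint of their change? C1-C7 has made half of its change by 52% of the stretch of the path in which the bonds change, and C6-C8 has made half of its change by 51% of that stretch.

Do the two new bonds change together or one after the other? Along the path C6-C8 and C1-C7 change together.

Then read C1-C7 and C6-C8 once more: at 99% of the stretch of the path in which the bonds change, the electronic energy at B3LYP-D3(BJ)/def2-SVP in the gas phase is 52.0 kcal/mol below the complex of the two partners, with C1-C7 at 1.65 Å (bond order 0.93), C6-C8 at 1.73 Å (0.91).

From the point at 99% of that stretch the energy has 11.3 kcal/mol yet to fall to the minimum at the product end of the path. The step as drawn has a -63.3 kcal/mol reaction energy in electronic energy between the minima at the two ends of the path at B3LYP-D3(BJ)/def2-SVP in the gas phase. B3LYP-D3(BJ)/def2-SVP puts this step's reaction energy too high: on the same geometries ωB97M-V/def2-TZVP gives -71.6 kcal/mol.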